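The ring of atoms in which the bonds change can be read off the reaction as drawn: `FC(F)(F)[C:5]([CH:7]=[CH2:1])=[CH2:6].COC(=O)C[CH:3]=[O:9]>>COC(=O)C[C@@H:3]1[CH2:1][CH:7]=[C:5](C(F)(F)F)[CH2:6][O:9]1`. One walks from C1, a methylene end of the diene, through C7 and C5 to C6, the other methylene end. The aldehyde group of the second molecule supplies C3 and O9. C5 carries the trifluoromethyl group, and C3 carries a methylene group that bears the ester group. Two bonds form, C1-C3 and C6-O9. At the saddle point the reacting atoms C1, C7, C5, C6, O9 and C3 form a ring of six atoms, and the shape of this transition state is endo. In the drawn product C3-O9, C1-C7 and C5-C6 have each dropped to a single bond, and C7-C5 has risen to a double bond. O9 now links C3 to C6. As drawn, from left to right, this step is a hetero-Diels-Alder reaction of a diene with a heterodienophile.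

The saddle point and the minima on both sides were optimised at B3LYP-D3(BJ)/def2-SVP. Every other level named below is a single point on those geometries. How high does each level place this saddle point above the two reactants, and how far does the number differ from one level to the next? Unless something else is named, an energy here is an electronic energy at B3LYP-D3(BJ)/def2-SVP in the gas phase and a barrier is counted from the separated molecules. The geometry's own level yields a 14.8 kcal/mol barrier at B3LYP-D3(BJ)/def2-SVP in the gas phase, in electronic energy, above the separated molecules. A single point on the same structures yields a 17.3 kcal/mol barrier at M06-2X/6-31G(d)//B3LYP-D3(BJ)/def2-SVP in the gas phase, in electronic energy, above the separated molecules. Two levels remain, sharing one functional and differing in basis set. The first of them comes to a 21.1 kcal/mol barrier at ωB97X-D/6-311+G(d,p)//B3LYP-D3(BJ)/def2-SVP in the gas phase, in electronic energy, above the separated molecules. The second comes to a 22.6 kcal/mol barrier at ωB97X-D/def2-TZVP//B3LYP-D3(BJ)/def2-SVP in the gas phase, in electronic energy, above the separated molecules.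

Now the energy of the whole step, from the two reactants to the ring product. The geometry's own level yields a reaction energy of -30.7 kcal/mol at B3LYP-D3(BJ)/def2-SVP in the gas phase, in electronic energy, between the separate, relaxed molecules of the two sides. The next level in the same order yields a reaction energy of -36.5 kcal/mol at M06-2X/6-31G(d)//B3LYP-D3(BJ)/def2-SVP in the gas phase, in electronic energy, between the separate, relaxed molecules of the two sides. The two remaining levels yield a reaction energy of -30.5 kcal/mol at ωB97X-D/6-311+G(d,p)//B3LYP-D3(BJ)/def2-SVP in the gas phase, in electronic energy, between the separate, relaxed molecules of the two sides and a reaction energy of -29.6 kcal/mol at ωB97X-D/def2-TZVP//B3LYP-D3(BJ)/def2-SVP in the gas phase, in electronic energy, between the separate, relaxed molecules of the two sides.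

What separates each barrier from the barrier at the geometry's own level? Taking the levels in the order used above, from B3LYP-D3(BJ)/def2-SVP to M06-2X/6-31G(d)//B3LYP-D3(BJ)/def2-SVP the barrier, counted from the separated molecules, rises by 2.5 kcal/mol; both barriers are in electronic energy in the gas phase. Next in that order, from B3LYP-D3(BJ)/def2-SVP to ωB97X-D/6-311+G(d,p)//B3LYP-D3(BJ)/def2-SVP the barrier, counted from the separated molecules, rises by 6.3 kcal/mol; both barriers are in electronic energy in the gas phase. For the final level, from B3LYP-D3(BJ)/def2-SVP to ωB97X-D/def2-TZVP//B3LYP-D3(BJ)/def2-SVP the barrier, counted from the separated molecules, rises by 7.8 kcal/mol; both barriers are in electronic energy in the gas phase.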